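A forecaster working on this case has a drawing and a short list. The reactant is `C[Si](C)(C)O[CH2:1][C:5](=O)[N:8]=[N+:6]=[N-:9]`, and the forecaster was given the bonds that change, the level and the medium. Every energy, distance and bond order of the calculation stayed out of view.

In the drawing, C5 is the carbonyl carbon of an acyl azide. It carries the methylene carbon C1 on one side and the azide chain N8, N6, N9 on the other, and C1 bears the oxygen of the trimethylsiloxy group. The products are `C[Si](C)(C)O[CH2:1][N:8]=[C:5]=O` and `[N:6]#[N:9]`. One bond forms, C1-N8, and two break, C1-C5 and N8-N6, so the methylene carbon passes from C5 to N8 while N6 leaves with N9 as dinitrogen. The drawing alone leaves open how high the climb is and where along the path the saddle point stands.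

The forecaster reasoned that this would be a Curtius type rearrangement, with the three bond changes happening in a single concerted event. C1 should then bridge C5 and N8 with the departing dinitrogen still partly attached. The forecaster argued that the migrating carbon would carry some positive character in transit. The siloxy oxygen should ease that charge through its lone pairs. The forecaster concluded that the barrier would lie somewhat below that of a typical acyl azide. The forecaster expected C1-C5 to be considerably stretched at the transition state but still present. C1-N8 should still be long at that point. It judged that bond breaking and bond forming would be roughly balanced. It concluded that the geometry would sit between the two minima and that the transition state would be central.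

The height of the climb comes next, and on that matter energies are given in electronic energy at B3LYP-D3(BJ)/def2-TZVP//B3LYP-D3(BJ)/def2-SVP in the gas phase, unless something else is named, and a barrier is counted from the reactant at its lowest located minimum. The calculation gives the azide a barrier in electronic energy above the reactant at its lowest located minimum at B3LYP-D3(BJ)/def2-TZVP//B3LYP-D3(BJ)/def2-SVP in the gas phase that comes to 28.8 kcal/mol. The blind forecast of 27.0 kcal/mol for the barrier in electronic energy above the reactant at its lowest located minimum at B3LYP-D3(BJ)/def2-TZVP//B3LYP-D3(BJ)/def2-SVP in the gas phase lies 1.8 kcal/mol under the calculated value and counts as a hit. The step as drawn carries a reaction energy of -51.9 kcal/mol in electronic energy between the separate, relaxed molecules of the two sides at B3LYP-D3(BJ)/def2-TZVP//B3LYP-D3(BJ)/def2-SVP in the gas phase.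

The optimised saddle point has a single imaginary frequency of 594i cm-1, and its geometry can be read bond by bond. For C1-C5 the path runs from a C1-C5 distance of 1.52 Å at the reactant end of the path to a C1-C5 distance of 1.62 Å at the transition state. The forecast of 1.88 Å for C1-C5 is 0.26 Å longer than the calculated value. Turning to the new bond, C1-N8 has as its end point a C1-N8 distance of 1.45 Å at the product end of the path, and the saddle point stands at a C1-N8 distance of 2.25 Å at the transition state. The forecast of 2.05 Å for C1-N8 is 0.20 Å shorter than the calculated value. The remaining bond of the three, N8-N6, runs from an N8-N6 distance of 1.24 Å at the reactant end of the path to an N8-N6 distance of 1.75 Å at the transition state. As for the motion across the saddle, N8-N6 makes up 77% of the stretching of the three forming and breaking bonds in the imaginary mode, while C1-N8 makes up 15% of the stretching of the three forming and breaking bonds in the imaginary mode and C1-C5 makes up 8% of the stretching of the three forming and breaking bonds in the imaginary mode.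

Lengths leave open how far each bond has come in electronic terms, and for that question bond orders are Wiberg bond orders in the IAO basis and charges are IAO charges, at B3LYP-D3(BJ)/def2-SVP. For the two bonds that the step severs, the bond order of N8-N6 at the transition state, 0.53, is smaller than that of C1-C5, 0.75. Beside them the calculation has a C1-N8 bond order of 0.12 at the transition state, a C5-N8 bond order of 1.49 and an N6-N9 bond order of 2.84. The atom that leaves with N9 goes from a charge of 0.36 e on N6 at the reactant end of the path to a charge of 0.15 e on N6 at the transition state. The atom that receives C1 goes from a charge of -0.32 e on N8 at the reactant end of the path to a charge of -0.26 e on N8 at the transition state.

What remains is the look of the transition state as a whole. Along the path the bonds change in one stage. C1-N8 has covered 11% of the way to its product bond order at the transition state, C1-C5 has covered 21% of the way to its product bond order, and N8-N6 has covered 63% of the way to its product bond order. Bond breaking, chiefly that of N8-N6, thus runs ahead of bond forming, where the forecaster had expected a rough balance. On average the three forming and breaking bonds stand at 32% of their change in bond order. The blind forecast that the transition state would be central does not hold: this is an early transition state.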